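`C/[CH:1]=[CH:9]/[CH:5]=[CH2:2].C/[CH:4]=[CH:8]/C=O`

Start with the bonds. C2-C4 forms. C1-C8 forms. Those are the two new bonds, and each joins one molecule to the other.

I check the partners. The diene is `C=C/C=C/C`, with labels `C/[CH:1]=[CH:9]/[CH:5]=[CH2:2]`. Its chain of reacting atoms runs C1, C9, C5, C2, and C1 carries a methyl group. The other molecule is `C/C=C/C=O`, with labels `C/[CH:4]=[CH:8]/C=O`. C4 carries a methyl group and C8 carries the aldehyde group.

Now the bonds inside each partner. C2-C5 drops to a single bond. C9-C1 drops to a single bond. C4-C8 drops to a single bond. C5-C9 rises to a double bond. The result is `C[C@@H]1C=CC[C@H](C)[C@H]1C=O`, a ring of six carbons as drawn.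

At the saddle point the reacting atoms form a ring of six atoms. The diene is s-cis there, and the approach is exo.

Next I need an energy, and with it a convention: what follows is electronic energy at B3LYP-D3(BJ)/def2-SVP in the gas phase wherever nothing else is named, with each barrier counted from the separated molecules. The saddle point and the minima on both sides were optimised at that level, and every other level is a single point on those structures.

My questions are plain. How high is the barrier at each level? How does each number stand against the one at the geometry's own level?

Barriers come before anything else, and here with the saddle point and the minima on both sides kept as optimised at B3LYP-D3(BJ)/def2-SVP, the barrier in electronic energy above the separated molecules in the gas phase comes to 12.2 kcal/mol at B3LYP-D3(BJ)/def2-SVP, 18.1 kcal/mol at M06-2X/def2-TZVP, 10.2 kcal/mol at PBE0-D3(BJ)/def2-SVP, 13.4 kcal/mol at PBE0-D3(BJ)/def2-TZVP, 19.2 kcal/mol at ωB97M-V/def2-TZVP and 19.6 kcal/mol at ωB97X-D/def2-TZVP.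

Then the reaction energies. At the geometry's own level I find a -37.8 kcal/mol reaction energy in electronic energy between the separate, relaxed molecules of the two sides at B3LYP-D3(BJ)/def2-SVP in the gas phase. The next level has a -38.5 kcal/mol reaction energy in electronic energy between the separate, relaxed molecules of the two sides at M06-2X/def2-TZVP//B3LYP-D3(BJ)/def2-SVP in the gas phase. After it stands a -47.6 kcal/mol reaction energy in electronic energy between the separate, relaxed molecules of the two sides at PBE0-D3(BJ)/def2-SVP//B3LYP-D3(BJ)/def2-SVP in the gas phase. With the other basis set the calculation gives a -41.9 kcal/mol reaction energy in electronic energy between the separate, relaxed molecules of the two sides at PBE0-D3(BJ)/def2-TZVP//B3LYP-D3(BJ)/def2-SVP in the gas phase. Then comes a -40.7 kcal/mol reaction energy in electronic energy between the separate, relaxed molecules of the two sides at ωB97M-V/def2-TZVP//B3LYP-D3(BJ)/def2-SVP in the gas phase. The remaining level yields a -39.6 kcal/mol reaction energy in electronic energy between the separate, relaxed molecules of the two sides at ωB97X-D/def2-TZVP//B3LYP-D3(BJ)/def2-SVP in the gas phase.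

Now the shifts, in the same order of levels. In electronic energy in the gas phase, the change from B3LYP-D3(BJ)/def2-SVP to M06-2X/def2-TZVP//B3LYP-D3(BJ)/def2-SVP raises the barrier, counted from the separated molecules, by 5.9 kcal/mol. In electronic energy in the gas phase, the change from B3LYP-D3(BJ)/def2-SVP to PBE0-D3(BJ)/def2-SVP//B3LYP-D3(BJ)/def2-SVP lowers the barrier, counted from the separated molecules, by 2.0 kcal/mol. In electronic energy in the gas phase, the change from B3LYP-D3(BJ)/def2-SVP to PBE0-D3(BJ)/def2-TZVP//B3LYP-D3(BJ)/def2-SVP raises the barrier, counted from the separated molecules, by 1.2 kcal/mol. In electronic energy in the gas phase, the change from B3LYP-D3(BJ)/def2-SVP to ωB97M-V/def2-TZVP//B3LYP-D3(BJ)/def2-SVP raises the barrier, counted from the separated molecules, by 7.0 kcal/mol. In electronic energy in the gas phase, the change from B3LYP-D3(BJ)/def2-SVP to ωB97X-D/def2-TZVP//B3LYP-D3(BJ)/def2-SVP raises the barrier, counted from the separated molecules, by 7.4 kcal/mol.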